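What could a forecaster have in hand before any calculation? It had the structures and the list of bonds that change. It had no energy, no distance and no bond order. The drawing is `O=[c:3]1[o:1][n:7][c:6](-[c:9]2ccc(C3CCC3)s2)[o:2]1>>O=[C:3]=[O:1].c1c[c:9]([N:7]=[C:6]=[O:2])sc1C1CCC1`. The step drawn here, read from left to right, is a loss of carbon dioxide from a dioxazolone to an isocyanate (the Lossen type).

What has to be read off the drawing? The five-membered ring holds C3, O1, N7, C6 and O2, and C3 also carries an outer oxygen. C9, a carbon of the thiophene ring, is joined to C6, and a cyclobutyl group sits at the far end of that thiophene. On the right-hand side C9 is joined to N7, and C6 stands between N7 and O2. So C9-N7 forms, and C9-C6, N7-O1 and C3-O2 break. C3 departs with O1 and its outer oxygen as carbon dioxide.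

What height should the barrier have? The forecaster reasoned that the thienyl group would slide from C6 to N7 as the ring came apart. It reasoned that this group should stabilise positive character at C9 and lower the barrier. The forecaster judged that the weak nitrogen-oxygen bond should help too, but that a distorted bridged geometry would still cost energy. The barrier was expected to come out of that balance.

And the geometry of the saddle point? The forecaster expected the old C9-C6 bond to be stretched and the new C9-N7 bond to be still long. The forecaster pictured the thienyl ring bridging the carbon-nitrogen unit. The forecaster reasoned that loss of carbon dioxide should release much energy and argue against a very late transition state. The forecaster concluded that the transition state should be central.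

Now each of these has to be tested. The level is ωB97M-V/def2-TZVP//B3LYP-D3(BJ)/def2-SVP in the gas phase, the energies are given in electronic energy and a barrier is counted from the reactant at its lowest located minimum, unless something else is named. For the whole step the calculation has a -35.0 kcal/mol reaction energy at ωB97M-V/def2-TZVP//B3LYP-D3(BJ)/def2-SVP in the gas phase, in electronic energy, between the separate, relaxed molecules of the two sides. How high is the climb on the way there? The answer is a 44.1 kcal/mol barrier at ωB97M-V/def2-TZVP//B3LYP-D3(BJ)/def2-SVP in the gas phase, in electronic energy, above the reactant at its lowest located minimum. The blind forecast of 32.0 kcal/mol for the barrier in electronic energy above the reactant at its lowest located minimum at ωB97M-V/def2-TZVP//B3LYP-D3(BJ)/def2-SVP in the gas phase turned out 12.1 kcal/mol too low.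

Is the structure at the top a genuine saddle point? The optimised structure has a single imaginary frequency of 430i cm-1. Which bonds move in that mode? Of the stretching of the four forming and breaking bonds in the imaginary mode, N7-O1 makes up 42%, and of the stretching of the four forming and breaking bonds in the imaginary mode, C3-O2 makes up 38%. Of the stretching of the four forming and breaking bonds in the imaginary mode, C9-N7 makes up 20%, and of the stretching of the four forming and breaking bonds in the imaginary mode, C9-C6 makes up 0%.

What about the distances themselves? The new bond ends at a C9-N7 distance of 1.37 Å at the product end of the path, and the saddle point has a C9-N7 distance of 2.10 Å at the transition state. The forecast of 2.05 Å for C9-N7 turned out 0.05 Å too short, which counts as a hit. The old bond to the thiophene starts from a C9-C6 distance of 1.44 Å at the reactant end of the path, and the saddle point has a C9-C6 distance of 1.50 Å at the transition state. The forecast of 1.80 Å for C9-C6 turned out 0.30 Å too long. The two ring bonds still need checking. The drawn ring begins with an N7-O1 distance of 1.41 Å at the reactant end of the path and a C3-O2 distance of 1.38 Å. At the saddle point stand an N7-O1 distance of 1.95 Å at the transition state and a C3-O2 distance of 2.02 Å.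

Distances need a second measure beside them. By bond order is meant the Wiberg bond order in the IAO basis, by charge the IAO charge, at B3LYP-D3(BJ)/def2-SVP. Where does the charge go on the two ring oxygens? One of them shows a charge of -0.30 e on O2 at the reactant end of the path and a charge of -0.46 e on O2 at the transition state. The other shows a charge of -0.21 e on O1 at the reactant end of the path and a charge of -0.32 e on O1 at the transition state.

What remains of the bonds at the top of the climb? The bond order of C9-C6 at the transition state, 0.90, is larger than that of N7-O1, 0.34. The bond order of C3-O2 at the transition state, 0.26, is smaller than that of N7-O1, 0.34. And what share of each change has been made by then? C9-N7 has covered 18% of the way to its product bond order at the transition state, and C9-C6 has covered 18% of the way to its product bond order. N7-O1 has covered 66% of the way to its product bond order, and C3-O2 has covered 74% of the way to its product bond order. On average the four forming and breaking bonds stand at 44% of their change in bond order. The blind forecast that the transition state would be central holds: this is a central transition state.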